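We start with what is drawn on the board: the acetoxy member `CC(=O)O[C:5]1=[C:6](C)[CH2:4][O:9][C:3](=O)[CH2:8]1` and the formyl member `C[C:6]1=[C:5](C=O)[CH2:8][C:3](=O)[O:9][CH2:4]1`. Each is a six-membered lactone. C5 and C6 share the ring double bond, a methyl group sits on C6, and C3 is the carbonyl carbon, joined to O9 and C8. The one change is the group on C5: acetoxy in one member, formyl in the other. We write out the step for the acetoxy member: `CC(=O)O[C:5]1=[C:6](C)[CH2:4][O:9][C:3](=O)[CH2:8]1>>CC(=O)O[C:5]([C:6](C)=[CH2:4])=[CH2:8].O=[C:3]=[O:9]`. The formyl member carries the same labels. C8-C3 and C4-O9 both break, C8-C5, C6-C4 and C3-O9 rise to double bonds, C5-C6 drops to a single bond, and carbon dioxide leaves. C5 itself forms no new bond and breaks none. It stands next to C8, an atom that loses its bond to C3.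

The forecaster reasoned that the acetoxy group would donate into the double bond through an oxygen lone pair, and that the formyl group would pull density out of it. The forecaster judged C4-O9 to be the weaker and more polar of the two breaking bonds. It reasoned that the oxygen end would carry negative charge and that the C4-C6-C5 unit would take on allylic cationic character. The forecaster expected the oxygen donor on C5 to stabilize that charge distribution and lower the barrier, and it expected the formyl group to do the opposite. The forecaster concluded that the acetoxy member would have the lower barrier and guessed a figure for the gap.

Barriers are counted from the reactant at its lowest located minimum; unless something else is named they are given in electronic energy, in the gas phase, at ωB97M-V/def2-TZVP//B3LYP-D3(BJ)/def2-SVP. The blind forecast that the acetoxy member would have the lower barrier holds: the barrier in electronic energy above the reactant at its lowest located minimum at ωB97M-V/def2-TZVP//B3LYP-D3(BJ)/def2-SVP in the gas phase for the acetoxy member, 44.5 kcal/mol, is lower than that for the formyl member, 51.0 kcal/mol. As for the size, the blind forecast of 3.0 kcal/mol for the gap by which the acetoxy member would lie below the other, both barriers taken in electronic energy above the reactant at its lowest located minimum at ωB97M-V/def2-TZVP//B3LYP-D3(BJ)/def2-SVP in the gas phase, came out 3.5 kcal/mol too small. From one member to the other, the barrier in electronic energy above the reactant at its lowest located minimum at ωB97M-V/def2-TZVP//B3LYP-D3(BJ)/def2-SVP in the gas phase of the formyl member lies 6.5 kcal/mol above that of the acetoxy member.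

Now we open up each transition state and take the bonds one at a time. By bond order is meant the Wiberg bond order in the IAO basis, by charge the IAO charge, at B3LYP-D3(BJ)/def2-SVP. We begin with the broad measures: the two members are about the same in the mean share of their change in bond order that the two breaking bonds have made, the charge on C4 and the charge on C3, all at the transition state.

The group on C5 stands next to C8. The bond we ask about now is C8-C3, with C4-O9 as its partner. C4-O9 is further along than C8-C3 at the transition state of the acetoxy member, and at the transition state of the formyl member, C8-C3 is less advanced than C4-O9.

Next we write charges at the ends of those two bonds. The charge on C8 at the transition state of the formyl member, -0.30 e, is more positive than that at the transition state of the acetoxy member, -0.34 e. We move across to the oxygen: the charge on O9 at the transition state of the formyl member, -0.41 e, is more positive than that at the transition state of the acetoxy member, -0.45 e.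

How evenly do the bonds change? The synchronicity at the transition state of the formyl member, 0.70, is larger than that at the transition state of the acetoxy member, 0.61. And where on the path do these saddle points sit? The transition state is central in both members.

Where does the step end? The reaction energy in electronic energy between the separate, relaxed molecules of the two sides at ωB97M-V/def2-TZVP//B3LYP-D3(BJ)/def2-SVP in the gas phase for the acetoxy member, 2.9 kcal/mol, and that for the formyl member, 3.8 kcal/mol, are about the same.

Another pair of barriers goes on the board: the barrier in electronic energy above the reactant at its lowest located minimum at B3LYP-D3(BJ)/def2-SVP in the gas phase for the formyl member, 44.8 kcal/mol, is higher than that for the acetoxy member, 39.4 kcal/mol.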